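Two bonds have to break in `CC(C)(C)O[C@:6]1(C)[CH2:2][N:3](C)[C:7]1=O>>C[N:3]=[C:7]=O.CC(C)(C)O[C:6](C)=[CH2:2]`: C6-C7 and C2-N3. They stand opposite each other in the four-membered ring of the reactant, whose atoms run C6, C2, N3, C7 and back to C6. C6 carries a methyl group and the tert-butoxy group, N3 carries a methyl group, and C7 is the carbonyl carbon. C6-C2 rises to a double bond in the alkene, and N3-C7 rises to a double bond in the isocyanate. The atoms N3 and C7 leave with the carbonyl oxygen as `CN=C=O`, while C6 and C2 leave with the tert-butoxy group as `C=C(C)OC(C)(C)C`. As drawn, from left to right, this step is a [2+2] cycloreversion of a beta-lactam to an alkene and an isocyanate.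

The saddle point of this step and the minima on both sides were optimised at B3LYP-D3(BJ)/def2-SVP, and each further level named below is a single point on those geometries. How high is the barrier to opening the ring? What is the reaction energy? And how far do these two numbers differ from level to level? The level is B3LYP-D3(BJ)/def2-SVP in the gas phase, the energies are given in electronic energy and a barrier is counted from the reactant at its lowest located minimum, unless something else is named. The calculation gives a 59.6 kcal/mol barrier above the reactant at its lowest located minimum, in electronic energy at B3LYP-D3(BJ)/def2-SVP in the gas phase. For the two sides of the step there is a reaction energy that comes to 14.0 kcal/mol between the separate, relaxed molecules of the two sides, in electronic energy at B3LYP-D3(BJ)/def2-SVP in the gas phase.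

Next comes a change of basis set alone. The ring opening now has a 56.9 kcal/mol barrier above the reactant at its lowest located minimum, in electronic energy at B3LYP-D3(BJ)/6-31G(d)//B3LYP-D3(BJ)/def2-SVP in the gas phase. Across the step there is a reaction energy that comes to 14.7 kcal/mol between the separate, relaxed molecules of the two sides, in electronic energy at B3LYP-D3(BJ)/6-31G(d)//B3LYP-D3(BJ)/def2-SVP in the gas phase. Going from B3LYP-D3(BJ)/def2-SVP to B3LYP-D3(BJ)/6-31G(d)//B3LYP-D3(BJ)/def2-SVP, in electronic energy in the gas phase, lowers the barrier, counted from the reactant at its lowest located minimum, by 2.7 kcal/mol.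

Another functional enters next, with two basis sets. The first of this pair yields a 62.4 kcal/mol barrier above the reactant at its lowest located minimum, in electronic energy at M06-2X/6-31G(d)//B3LYP-D3(BJ)/def2-SVP in the gas phase, along with a reaction energy that comes to 17.4 kcal/mol between the separate, relaxed molecules of the two sides, in electronic energy at M06-2X/6-31G(d)//B3LYP-D3(BJ)/def2-SVP in the gas phase. Going from B3LYP-D3(BJ)/def2-SVP to M06-2X/6-31G(d)//B3LYP-D3(BJ)/def2-SVP, in electronic energy in the gas phase, raises the barrier, counted from the reactant at its lowest located minimum, by 2.8 kcal/mol. The second of the pair yields a 60.5 kcal/mol barrier above the reactant at its lowest located minimum, in electronic energy at M06-2X/6-311+G(d,p)//B3LYP-D3(BJ)/def2-SVP in the gas phase, along with a reaction energy that comes to 12.5 kcal/mol between the separate, relaxed molecules of the two sides, in electronic energy at M06-2X/6-311+G(d,p)//B3LYP-D3(BJ)/def2-SVP in the gas phase. Going from B3LYP-D3(BJ)/def2-SVP to M06-2X/6-311+G(d,p)//B3LYP-D3(BJ)/def2-SVP, in electronic energy in the gas phase, moves the barrier, counted from the reactant at its lowest located minimum, by 0.9 kcal/mol: the two values count as about the same.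

The last pair shares a basis set and differs in functional. The first of them assigns the ring opening a 60.5 kcal/mol barrier above the reactant at its lowest located minimum, in electronic energy at PBE0-D3(BJ)/def2-TZVP//B3LYP-D3(BJ)/def2-SVP in the gas phase, along with a reaction energy that comes to 15.2 kcal/mol between the separate, relaxed molecules of the two sides, in electronic energy at PBE0-D3(BJ)/def2-TZVP//B3LYP-D3(BJ)/def2-SVP in the gas phase. Going from B3LYP-D3(BJ)/def2-SVP to PBE0-D3(BJ)/def2-TZVP//B3LYP-D3(BJ)/def2-SVP, in electronic energy in the gas phase, moves the barrier, counted from the reactant at its lowest located minimum, by 0.9 kcal/mol: the two values count as about the same. The second assigns it a 62.4 kcal/mol barrier above the reactant at its lowest located minimum, in electronic energy at ωB97X-D/def2-TZVP//B3LYP-D3(BJ)/def2-SVP in the gas phase, along with a reaction energy that comes to 12.4 kcal/mol between the separate, relaxed molecules of the two sides, in electronic energy at ωB97X-D/def2-TZVP//B3LYP-D3(BJ)/def2-SVP in the gas phase. Going from B3LYP-D3(BJ)/def2-SVP to ωB97X-D/def2-TZVP//B3LYP-D3(BJ)/def2-SVP, in electronic energy in the gas phase, raises the barrier, counted from the reactant at its lowest located minimum, by 2.8 kcal/mol.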